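`C1CC1[N+:9](=[CH2:4])[O-:2].C/[CH:6]=[N:1]/C>>C[C@H:6]1[O:2][N:9](C2CC2)[CH2:4][N:1]1C`

`CC[N+:9](=[CH2:4])[O-:2].C/[CH:6]=[N:1]/C>>CC[N:9]1[CH2:4][N:1](C)[C@@H:6](C)[O:2]1`

Taken from left to right as drawn, the one reaction is a 1,3-dipolar cycloaddition of a nitrone to an imine and so is the other.

The cyclopropyl member carries a cyclopropyl group on N9 where the ethyl member carries an ethyl group, and that is the single change between the two reactions. On the left-hand side of each stand two molecules. One is the nitrone, in which N9 bears a formal positive charge and is joined by a double bond to the methylene carbon C4 and by a single bond to O2, which bears a formal negative charge. The other, in both members, is the imine, with a double bond between C6 and N1 and a methyl group on each of these two atoms. On the right-hand side of each stands one neutral molecule, a saturated ring of five atoms running N9, C4, N1, C6, O2 and back to N9. This ring has two bonds that the left-hand side lacks: C4-N1 and O2-C6. The C4-N9 bond drops to a single bond, the N1-C6 bond drops to a single bond, and the formal charges on N9 and O2 are gone. The varied group sits directly on an atom whose bonds change: on the nitrone nitrogen N9 on the left-hand side, and on the same atom, now the ring nitrogen between C4 and O2, on the right-hand side.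

Right-hand side less left-hand side, taken between the separate, relaxed molecules of the two sides: that is either member's reaction energy; the reaction energies compared are electronic ones, from the single level B3LYP-D3(BJ)/def2-SVP; in the solvent model no structure is relaxed again: reactants and products stand as optimised in the gas phase; lower means further towards the negative; at 1.0 kcal/mol or less apart, two reaction energies are too close to call.

Taken in the gas phase, the reaction energy is -21.3 kcal/mol in the cyclopropyl member's case and -22.8 kcal/mol in the ethyl member's: the ethyl member is lower in reaction energy by 1.5 kcal/mol.

In a conductor-like polarizable continuum model of acetonitrile the reaction energy of the cyclopropyl member is -17.4 kcal/mol and that of the ethyl member -18.5 kcal/mol: a difference of 1.1 kcal/mol, and the ethyl member lies lower.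

On paper, the ethyl member's reaction forwards and the cyclopropyl member's backwards add up to an exchange, whose energy is the ethyl member's reaction energy less the cyclopropyl member's.

The cyclopropyl member's reaction energy shifts by +3.9 kcal/mol between the gas phase and the conductor-like model of acetonitrile; the ethyl member's shifts by +4.3 kcal/mol; the difference was -1.5 kcal/mol and becomes -1.1 kcal/mol: a change of 0.4 kcal/mol.

For 30 pairs from 44 reactions of the class, the median shift of a reaction energy is 4.7 kcal/mol in size, the median change of a difference 0.4 kcal/mol; eight in ten differences change by 0.8 kcal/mol or less; for the 23 pairs that can be ranked in the gas phase, the ranking in the conductor-like model of acetonitrile is the same in 21, reversed in none and too close to call in 2; that count includes this pair.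

On a further pair from this class, the difference in the gas phase is kept as the estimate in the conductor-like model of acetonitrile, with 0.8 kcal/mol either way covering eight cases out of ten; the ranking is kept in 21 of 23 ranked pairs; single reaction energies are shifted at least twice as much, 4.7 kcal/mol against 0.4 kcal/mol in the median; what is measured is the change of medium, not the error of the continuum model.

The rule, applied to this pair, misses by 0.4 kcal/mol, within the 0.8 kcal/mol allowed; the ranking is the same both times: the ethyl member lies lower in the gas phase and in the conductor-like model of acetonitrile.

How often such an estimate holds was counted on some computed cases of the class; for further cases it may hold less often.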